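The bromo member is `O=[C:9]=[CH:1]Br.C[Si](C)(C)OC[CH:2]=[O:3]>>C[Si](C)(C)OC[C@H:2]1[C@@H:1](Br)[C:9](=O)[O:3]1`; the fluoro member is `O=[C:9]=[CH:1]F.C[Si](C)(C)OC[CH:2]=[O:3]>>C[Si](C)(C)OC[C@H:2]1[C@@H:1](F)[C:9](=O)[O:3]1`. The pair shown is made of two reactions of a single class: each time, from left to right as drawn, a [2+2] cycloaddition of a ketene with a carbonyl compound to a beta-lactone.

The single change between the two members is the halogen on C1: bromine in the bromo member, fluorine in the fluoro member. The left-hand side of each reaction holds two separate molecules, a ketene and an aldehyde. In the ketene, C9 is double-bonded both to its oxygen and to C1, and C1 carries the halogen and one hydrogen. In the aldehyde, C2 is double-bonded to O3 and carries one hydrogen and a methylene group, which bears a trimethylsilyl ether oxygen. The right-hand side of each reaction holds one molecule, a beta-lactone with a four-membered ring. That ring runs through C1, C2, O3 and C9, and each product is drawn with defined stereocentres at C1 and C2. C1-C2 and C9-O3 are the new bonds, absent on the left-hand side. No link between two atoms is gone: C1-C9 drops to a single bond, and C2-O3 drops to a single bond. The halogen sits directly on C1, an atom whose bonds change, on both sides: at the end carbon of the ketene on the left, and at the ring carbon between C2 and C9 on the right.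

Right-hand side less left-hand side, taken between the separate, relaxed molecules of the two sides: that is either member's reaction energy; structures are not part of the comparison: reactants and products are those optimised at B3LYP-D3(BJ)/def2-SVP for both levels; which member has the lower, that is the more negative, reaction energy is said only for differences above 1.0 kcal/mol; only the level changes; the reaction energies stay electronic and in the gas phase. At B3LYP-D3(BJ)/def2-SVP the reaction energy of the bromo member is -38.2 kcal/mol and that of the fluoro member -47.7 kcal/mol: a difference of 9.5 kcal/mol, and the fluoro member lies lower. The bromo member has a reaction energy of -32.3 kcal/mol at B3LYP-D3(BJ)/def2-TZVP, the fluoro member one of -39.6 kcal/mol; the difference comes to 7.3 kcal/mol, and the lower value belongs to the fluoro member. Run the fluoro member's reaction forwards and the bromo member's backwards, on paper: the energy of that exchange is the fluoro member's reaction energy less the bromo member's. On going from B3LYP-D3(BJ)/def2-SVP to B3LYP-D3(BJ)/def2-TZVP the reaction energy of the bromo member shifts by +5.9 kcal/mol, the one of the fluoro member by +8.1 kcal/mol; the difference was -9.5 kcal/mol and becomes -7.3 kcal/mol: a change of 2.2 kcal/mol. For this class the count runs over 461 pairs, which draw on 357 reactions: this change of level shifts a reaction energy by 6.2 kcal/mol and the difference within a pair by 0.4 kcal/mol, median sizes; in eight pairs out of ten the difference changes by at most 1.1 kcal/mol; of 393 pairs with a lower member at B3LYP-D3(BJ)/def2-SVP, that member is still the lower at B3LYP-D3(BJ)/def2-TZVP in 382, the other one in none, and the call is too close in 11; the pairs counted for the class include this pair. Looking ahead to the next pair of this class, take the difference at B3LYP-D3(BJ)/def2-TZVP to be its value at B3LYP-D3(BJ)/def2-SVP: within 1.1 kcal/mol of that value eight times out of ten; the lower member stays the lower in 382 of 393 pairs that can be ranked; one reaction energy alone shifts by 6.2 kcal/mol in the median, at least double the 0.4 kcal/mol of a difference; the counts compare one setting with the other and give no verdict on either level. The rule, applied to this pair, misses by 2.2 kcal/mol, outside the 1.1 kcal/mol allowed; the ranking is the same both times: the fluoro member lies lower at B3LYP-D3(BJ)/def2-SVP and at B3LYP-D3(BJ)/def2-TZVP.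

How often such an estimate holds was counted on some computed cases of the class; for further cases it may hold less often.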